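`COc1ccc(-[n:5]2[n:1][c:6](C)[o:4][c:9]2=O)cc1`

A para-methoxyphenyl group sits on N5, a methyl group on C6 and an exocyclic carbonyl oxygen on C9 in the step as drawn, `COc1ccc(-[n:5]2[n:1][c:6](C)[o:4][c:9]2=O)cc1>>COc1ccc([N-:5][N+:1]#[C:6]C)cc1.O=[C:9]=[O:4]`. As drawn, from left to right, this step is a loss of carbon dioxide from a 1,3,4-oxadiazol-2(3H)-one to a nitrile imine. The reactant `COc1ccc(-[n:5]2[n:1][c:6](C)[o:4][c:9]2=O)cc1` contains a five-membered ring made up of N5, N1, C6, O4 and C9. Within that ring, N5 is bonded to N1, N1 to C6, and C6 to the ring oxygen O4, while the carbonyl carbon C9 is bonded to both O4 and N5. Two molecules stand on the product side. One is the nitrile imine `C[C:6]#[N+:1][N-:5]c1ccc(OC)cc1`, an open chain that runs from the aryl ring through N5 and N1 to C6, with a formal negative charge on N5 and a formal positive charge on N1. The other is carbon dioxide `O=[C:9]=[O:4]`, in which C9 carries O4 and the former carbonyl oxygen. Two bonds break, C6-O4 and N5-C9. These two bonds flank C9-O4, so the ring divides into one fragment with N5, N1 and C6 and another with C9 and O4. The product side joins no pair of atoms that was unbonded in the reactant. C9-O4 rises to a double bond. C6-N1, drawn double in the ring, rises to a triple bond. N5 ends with two neighbours, the aryl carbon and N1, and C6 ends with two, N1 and the methyl carbon. A reaction energy is the difference between the separate, relaxed molecules of the two sides; the two levels differ in how the energy is computed, not in the structures: the geometries are those of B3LYP-D3(BJ)/def2-SVP; the comparison is of electronic energies in the gas phase. For this step the calculation gives a reaction energy of 45.3 kcal/mol at B3LYP-D3(BJ)/def2-SVP and of 50.2 kcal/mol at ωB97M-V/def2-TZVP; the shift is +4.9 kcal/mol. For this class (111 counted steps), the same change of level shifts the reaction energy by +4.0 kcal/mol in the median, by +3.3 kcal/mol to +4.9 kcal/mol in eight of ten; this step is among those counted and lies at the upper end of that span. With a further step of this class in hand, the reaction energy at ωB97M-V/def2-TZVP is estimated as the one at B3LYP-D3(BJ)/def2-SVP plus 4.0 kcal/mol, usually to within 0.9 kcal/mol, that span's farthest reach from its median; the margin tells how well the one level can stand in for the other in this class, not how accurate either is. This step by the rule: 45.3 kcal/mol plus 4.0 kcal/mol comes to 49.3 kcal/mol; the value computed at ωB97M-V/def2-TZVP is 50.2 kcal/mol; the two values lie 0.9 kcal/mol apart, inside the margin.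

How often such an estimate holds was counted on some computed cases of the class; for further cases it may hold less often.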